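Which bonds change when this ethyl sulfoxide comes apart, and what barrier belongs to that step?

Let us begin with the drawing: `COc1ccc([S@:9]([CH2:1][CH3:3])=[O:4])cc1>>[CH2:3]=[CH2:1].COc1ccc([S:9][OH:4])cc1`. As drawn, from left to right, this step is a sulfoxide syn elimination. Take the reactant atom by atom. S9 carries three groups: the oxygen O4, an ethyl chain attached through its methylene carbon C1, and a benzene ring with a methoxy group para to the sulfur. Next to C1 stands C3, the methyl end of the chain, and H3 is one of the three hydrogens on C3. O4 has no neighbour besides S9 in this molecule. Now read across the arrow. The H3-C3 bond breaks, and H3 passes to O4, where the H3-O4 bond forms. The C1-S9 bond breaks as well, in the same step. C3-C1 rises to a double bond, and S9-O4 drops to a single bond. One product is ethylene, built from C1 and C3 and their hydrogens. The other is an aryl sulfenic acid, in which S9 has two neighbours, a ring carbon and O4, and O4 bears the former H3.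

The barriers told here are electronic energies, all at B3LYP-D3(BJ)/def2-SVP; every structure stays as optimised in the gas phase; a solvent model changes the energy alone; a barrier is counted from the reactant at its lowest located minimum. For this step the calculation gives a barrier of 27.0 kcal/mol in a conductor-like polarizable continuum model of acetonitrile and of 26.2 kcal/mol in the SMD (solvation model based on density) continuum model of acetonitrile, and the shift is -0.8 kcal/mol. Across the 96 steps counted in this class, a median shift of -0.8 kcal/mol is found, and a span of -1.0 kcal/mol to -0.4 kcal/mol for eight of ten; this step is one of the counted; it lies within that span. If a further step of this class is in question, take 0.8 kcal/mol off the value in the conductor-like model of acetonitrile, and the result estimates that step's barrier in the SMD model of acetonitrile, in most cases within 0.4 kcal/mol, the span's greatest distance from the median; the margin is on the shift alone, not on how true either model is. For the step at hand, 27.0 kcal/mol less 0.8 kcal/mol gives 26.2 kcal/mol, the very value computed in the SMD model of acetonitrile, to the tenth; without the 0.8 kcal/mol of the rule the gap is 0.8 kcal/mol.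

How often such an estimate holds was counted on some computed cases of the class; for further cases it may hold less often.

On the same geometries the more reliable ωB97M-V/def2-TZVP puts this step's gas-phase barrier 12.1 kcal/mol higher than B3LYP-D3(BJ)/def2-SVP does.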